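`CC[C:9](=[CH2:3])[C:1](=[OH+])[C:8](C(F)(F)F)=[CH2:7]`

Take the bonds C3-C7, C3-C9, C8-C7 and C1-C8: which of them have to be made or broken? Read them off this reaction: `CC[C:9](=[CH2:3])[C:1](=[OH+])[C:8](C(F)(F)F)=[CH2:7]>>CC[C+:9]1[CH2:3][CH2:7][C:8](C(F)(F)F)=[C:1]1O`. The step drawn here, read from left to right, is a Nazarov cyclisation.

What do you have on the left? You have a cation with its positive charge drawn on oxygen: the central carbon C1 carries a protonated carbonyl group, an oxygen with one hydrogen on it. C1 has two carbon neighbours, C9 and C8, and each of them carries a double bond to a terminal methylene carbon: C9 to C3, and C8 to C7. What else sits at those atoms? C9 bears an ethyl group and C8 bears a trifluoromethyl group. C3 and C7 each carry two hydrogens and nothing else. You will find no ring on this side: the chain runs open from C3 through C9, C1 and C8 to C7.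

Now, which bond is made? C3-C7 forms, and it joins the two methylene ends. Which bonds are broken? None outright, as you can see from the drawing. C3-C9 drops to a single bond, C8-C7 drops to a single bond, and C1-C8 rises to a double bond.

What is new in the product? It has a ring of five carbons, closed by that new bond. C1 now bears a hydroxyl group, and it shares the ring's double bond with C8, which keeps the trifluoromethyl group. The positive charge is now drawn on C9, which keeps its ethyl group. C3 and C7 are now ring methylene groups.

Counted from the reactant at its lowest located minimum: electronic energies, gas phase, geometries from B3LYP-D3(BJ)/def2-SVP throughout. From B3LYP-D3(BJ)/def2-SVP to B3LYP-D3(BJ)/def2-TZVP this step's barrier goes from 14.8 kcal/mol to 14.6 kcal/mol: by -0.2 kcal/mol. The 130 steps of its class computed alike show -0.4 kcal/mol in the median for that change, eight of ten between -1.5 kcal/mol and +0.2 kcal/mol: this step lies inside that span. Between B3LYP-D3(BJ)/def2-SVP and B3LYP-D3(BJ)/def2-TZVP the class's median move is small, -0.4 kcal/mol: on a next step of this class computed alike it is the allowance that counts: 1.1 kcal/mol around the barrier at B3LYP-D3(BJ)/def2-SVP with the median added, as in eight of ten or more of these steps. This step's own sum, 14.4 kcal/mol, misses its barrier at B3LYP-D3(BJ)/def2-TZVP by 0.2 kcal/mol: within the allowance; without the median added the miss is 0.2 kcal/mol; this step is one of the 130 steps counted.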